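When the diene `C/[CH:1]=[CH:2]/[CH:7]=[CH:8]/Cl` meets the aldehyde `FC[CH:4]=[O:5]`, which end of the diene ends up bonded to the oxygen?

A synthetic chemist planning this ring starts from the drawing. The diene is a chain of four carbons, C1, C2, C7 and C8, with a methyl group on C1 and a chlorine on C8. The aldehyde offers C4, which carries the fluoromethyl group, and O5. Both ends of the diene have to find a partner, and the ring that closes holds six atoms: C1, C2, C7, C8, C4 and O5.

One orientation joins C8 to C4 and C1 to O5. The other joins C1 to C4 and C8 to O5. Each orientation comes in two versions, which gives four paths. Path 4 runs `C/[CH:1]=[CH:2]/[CH:7]=[CH:8]/Cl.FC[CH:4]=[O:5]>>C[C@H:1]1[CH:2]=[CH:7][C@@H:8](Cl)[C@H:4](CF)[O:5]1`, with C8-C4 and C1-O5 forming and an exo transition state. Path 1 runs `C/[CH:1]=[CH:2]/[CH:7]=[CH:8]/Cl.FC[CH:4]=[O:5]>>C[C@@H:1]1[CH:2]=[CH:7][C@H:8](Cl)[O:5][C@@H:4]1CF`, with C1-C4 and C8-O5 forming and an endo transition state. Path 3 runs `C/[CH:1]=[CH:2]/[CH:7]=[CH:8]/Cl.FC[CH:4]=[O:5]>>C[C@H:1]1[CH:2]=[CH:7][C@@H:8](Cl)[C@@H:4](CF)[O:5]1`: it makes the same bonds as path 4, its transition state is endo, and its product differs from that of path 4 in the configuration at C4. Path 2 runs `C/[CH:1]=[CH:2]/[CH:7]=[CH:8]/Cl.FC[CH:4]=[O:5]>>C[C@@H:1]1[CH:2]=[CH:7][C@H:8](Cl)[O:5][C@H:4]1CF`: it makes the same bonds as path 1, its transition state is exo, and its product differs from that of path 1 in the configuration at C4. On each path C4-O5 drops to a single bond, C2-C7 rises to a double bond, and C1-C2 and C7-C8 drop to single bonds.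

Three things are open. How high is the barrier on each path? Does one orientation stand apart from the other? Inside one orientation, does the exo or endo name make a difference?

Before any energy, the geometry. By bond order is meant the Wiberg bond order in the IAO basis, by charge the IAO charge, at B3LYP-D3(BJ)/def2-SVP. How far have the new bonds come at each transition state? At each one the reacting atoms form a ring of six atoms. Path 4, the exo route to C8-C4, has lengths of 2.08 Å for C8-C4 and 2.03 Å for C1-O5 at the transition state of path 4. Path 1, the endo route to C1-C4, has lengths of 2.00 Å for C1-C4 and 2.04 Å for C8-O5 at the transition state of path 1. There, at the transition state of path 1, C1-C4 is further along than C8-O5. Path 3, the endo route to C8-C4, has lengths of 2.03 Å for C8-C4 and 2.03 Å for C1-O5 at the transition state of path 3. Path 2, the exo route to C1-C4, has lengths of 2.07 Å for C1-C4 and 2.01 Å for C8-O5 at the transition state of path 2. As for where each saddle point stands on its path, the transition state is central in all four paths.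

Now the height of each pass. The level is ωB97M-V/def2-TZVP//B3LYP-D3(BJ)/def2-SVP in the gas phase, the energies are given in electronic energy and a barrier is counted from the separated molecules, unless something else is named. Path 4 comes to a barrier of 21.0 kcal/mol in electronic energy above the separated molecules at ωB97M-V/def2-TZVP//B3LYP-D3(BJ)/def2-SVP in the gas phase on path 4. Path 1 has a barrier of 22.3 kcal/mol in electronic energy above the separated molecules at ωB97M-V/def2-TZVP//B3LYP-D3(BJ)/def2-SVP in the gas phase on path 1. Path 3 shows a barrier of 21.5 kcal/mol in electronic energy above the separated molecules at ωB97M-V/def2-TZVP//B3LYP-D3(BJ)/def2-SVP in the gas phase on path 3. Path 2 has a barrier of 25.7 kcal/mol in electronic energy above the separated molecules at ωB97M-V/def2-TZVP//B3LYP-D3(BJ)/def2-SVP in the gas phase on path 2.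

Take the pair that makes C8-C4 and C1-O5. For these two, the barrier in electronic energy above the separated molecules at ωB97M-V/def2-TZVP//B3LYP-D3(BJ)/def2-SVP in the gas phase of path 4 and that of path 3 lie 0.5 kcal/mol apart, which counts as about the same. Path 4 and path 3 lie too close to name a winner. Across the two orientations, going from path 1 to path 4 lowers the barrier in electronic energy above the separated molecules at ωB97M-V/def2-TZVP//B3LYP-D3(BJ)/def2-SVP in the gas phase by 1.3 kcal/mol, from 22.3 kcal/mol to 21.0 kcal/mol. Inside the pair that makes C1-C4 and C8-O5, the barrier in electronic energy above the separated molecules at ωB97M-V/def2-TZVP//B3LYP-D3(BJ)/def2-SVP in the gas phase on path 2, 25.7 kcal/mol, is higher than that on path 1, 22.3 kcal/mol. Setting path 3 beside path 2, the barrier in electronic energy above the separated molecules at ωB97M-V/def2-TZVP//B3LYP-D3(BJ)/def2-SVP in the gas phase on path 3, 21.5 kcal/mol, is lower than that on path 2, 25.7 kcal/mol. Over all four paths the calculation spans a range of 4.7 kcal/mol between the lowest and the highest value of the barrier in electronic energy above the separated molecules at ωB97M-V/def2-TZVP//B3LYP-D3(BJ)/def2-SVP in the gas phase in the series.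

What differs between the two orientations at the saddle points? The new carbon-carbon bond reaches C8 on paths 4 and 3 and C1 on paths 1 and 2, and the oxygen takes the other end of the diene. The charges on those two ends are worth reading side by side. Path 4 carries a charge of -0.17 e on C8 at the transition state of path 4, next to a charge of 0.04 e on C1. Path 3 carries a charge of -0.16 e on C8 at the transition state of path 3, next to a charge of 0.04 e on C1. Path 1 carries a charge of -0.12 e on C1 at the transition state of path 1, next to a charge of -0.02 e on C8. Path 2 carries a charge of -0.13 e on C1 at the transition state of path 2, next to a charge of -0.01 e on C8.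

Now the reaction energies. In rising order of the reaction energy in electronic energy between the separate, relaxed molecules of the two sides at ωB97M-V/def2-TZVP//B3LYP-D3(BJ)/def2-SVP in the gas phase: path 2, -33.3 kcal/mol; path 3, -30.9 kcal/mol, and path 4, -30.7 kcal/mol, and path 1, -30.1 kcal/mol, about the same.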